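Let's read the reactant group by group: `C[C:6](=O)[C:5](C)(C)[CH2:4]N`. C6 is a carbonyl carbon, and besides its oxygen it carries a methyl group. Its neighbour C5 is a quaternary carbon that holds two methyl groups and is bonded to both C6 and C4. C4 is a methylene carbon with an amino group on it, and we will call one of its two hydrogens H4.

Now read the whole reaction: `C[C:6](=O)[C:5](C)(C)[CH2:4]N>>C[C:5](C)=[CH:4]N.C[CH:6]=O`. What has to change? Compare the two sides with me. The C6-H4 bond forms. The C4-H4 bond breaks, and C5-C6 breaks as well. C5-C4 rises to a double bond. One molecule goes in and two come out: `C[C:5](C)=[CH:4]N`, with the amino group on C4 and the two methyl groups on C5, and `C[CH:6]=O`, in which C6 keeps its oxygen and holds the former H4. Notice where the groups stand: the amino group sits on the atom that gives up H4, and the carbonyl oxygen sits on the atom that takes it up. The reacting atoms C4, C5, C6 and H4 form a ring of four atoms at the transition state.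

What would you expect from these structures alone? The forecaster reasoned that a four-center shift of this kind would be electronically disfavored. The forecaster argued that two sigma bonds would have to go in exchange for only a pi bond and one new bond to hydrogen. It expected the amino group and the two methyl groups to moderate that cost without removing it. The forecaster guessed a figure for the barrier on these lines.

What about the sequence? The forecaster thought that the amino and carbonyl groups would assist a hydride-like departure of H4 from C4. It expected the carbon-carbon cleavage to have no comparable help until the pi bond had largely formed. The hydrogen should therefore leave C4 first, with the new C6-H4 bond completing slightly later and C5-C6 stretching last. The forecaster judged the step to be uphill overall, and it concluded that the transition state should be late. The forecaster pictured two stages along the path: a hydrogen transfer, then a separate carbon-carbon cleavage.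

Time to open the calculation. What follows is electronic energy at B3LYP-D3(BJ)/def2-SVP in the gas phase wherever nothing else is named, with each barrier counted from the minimum at the reactant end of the path. By bond order is meant the Wiberg bond order in the IAO basis.

Keep your eye on three bonds from now on: the one forming at C6, the one breaking at C4 and the one joining C5 to C6. What do they look like on the way up? 24% into the stretch of the path in which the bonds change, the electronic energy at B3LYP-D3(BJ)/def2-SVP in the gas phase stands at 57.9 kcal/mol above the minimum at the reactant end of the path; C6-H4 is 1.40 Å long (bond order 0.43), C4-H4 is 1.61 Å long (0.40), C5-C6 is 1.61 Å long (0.84).

Now go to the top of the path. How high is it? The calculation finds a 60.8 kcal/mol barrier in electronic energy above the minimum at the reactant end of the path at B3LYP-D3(BJ)/def2-SVP in the gas phase. Beside it stands a 65.5 kcal/mol barrier in electronic energy above the minimum at the reactant end of the path at ωB97M-V/def2-TZVP//B3LYP-D3(BJ)/def2-SVP in the gas phase. The blind forecast of 70.0 kcal/mol for the barrier in electronic energy above the minimum at the reactant end of the path at B3LYP-D3(BJ)/def2-SVP in the gas phase lies 9.2 kcal/mol over the calculated value.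

And where on the path does this top lie? The transition state lies at 34% of the stretch of the path in which the bonds change. The blind forecast that the transition state would be late does not hold: judged by how far the bond changes have come, the transition state is central.

Do the bonds change together or one after the other? Take the two bonds at H4: C4-H4 is half changed at 22% of the stretch of the path in which the bonds change, and C6-H4 is half changed at 25% of that stretch. On their sequence, the blind forecast that C4-H4 would change before C6-H4 along the path does not hold: along the path C4-H4 and C6-H4 change together. What about the carbon-carbon bond? C5-C6 is half changed at 60% of the stretch of the path in which the bonds change. Along the path C5-C6 lags behind C4-H4, and along the path C5-C6 lags behind C6-H4. On the number of stages, the blind forecast that the path would run in two stages does not hold: the path has a single stage.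

Walk on past the top and look at the same three bonds again. 98% into the stretch of the path in which the bonds change, the electronic energy at B3LYP-D3(BJ)/def2-SVP in the gas phase stands at 33.6 kcal/mol above the minimum at the reactant end of the path; C6-H4 is 1.12 Å long (bond order 0.89), C4-H4 is 2.37 Å long (0.00), C5-C6 is 2.31 Å long (0.15). At 98% of that stretch the path is not yet at its end: the energy there lies 16.9 kcal/mol above the minimum at the product end of the path. The calculation gives a reaction energy of 16.7 kcal/mol in electronic energy between the minima at the two ends of the path at B3LYP-D3(BJ)/def2-SVP in the gas phase.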